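`CC[c:7]1cc[c:9]([O:8][CH2:11]/[CH:2]=[CH:10]/C)[cH:4][cH:5]1`

Reading the drawn reactant outward from the ether oxygen, O8 links the ring carbon C9 to the methylene carbon C11 of a butenyl chain. C11 is bonded to C2, C2 is joined by a double bond to C10, and C10 bears a methyl group. C4, a ring carbon next to C9, carries a hydrogen, and an ethyl group stands on C7, para to C9. Written out, the step is `CC[c:7]1cc[c:9]([O:8][CH2:11]/[CH:2]=[CH:10]/C)[cH:4][cH:5]1>>CC[C:7]1=[CH:5][C@H:4]([C@H:10](C)[CH:2]=[CH2:11])[C:9](=[O:8])C=C1`. As drawn, from left to right, this step is a Claisen-type [3,3]-sigmatropic rearrangement of an allyl vinyl or allyl aryl ether, sulfide or amine. In the drawn product, C4-C10 forms and O8-C11 breaks. C9-O8 rises to a double bond, as does C11-C2, while C2-C10 drops to a single bond.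

One would expect the step to be uphill: the ring would lose its aromatic character, and the new carbonyl and carbon-carbon bonds should repay that loss only in part. The forecaster reasoned that moving the double bond to the end of the chain would add to the cost. The ethyl group should stay nearly neutral.

O8, C11, C2, C10, C4 and C9 make up the six-membered ring of the transition state, and the calculation finds them in a boat. The forecaster reasoned that the shift would be demanding, since the transition state should partly disrupt the ring's aromatic character. The forecaster argued that a boat would eclipse the two termini and bring the methyl group on C10 closer to the ring, so it should lie above the corresponding chair.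

For the energies that come next, unless the sentence names something else, read every energy as electronic energy at ωB97M-V/def2-TZVP on geometries from B3LYP-D3(BJ)/def2-SVP in the gas phase and every barrier as measured from the reactant at its lowest located minimum. The calculation assigns this step a barrier of 43.2 kcal/mol above the reactant at its lowest located minimum, in electronic energy at ωB97M-V/def2-TZVP//B3LYP-D3(BJ)/def2-SVP in the gas phase. The blind forecast of 38.0 kcal/mol for the barrier in electronic energy above the reactant at its lowest located minimum at ωB97M-V/def2-TZVP//B3LYP-D3(BJ)/def2-SVP in the gas phase proved 5.2 kcal/mol too low.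

Two starting points are in play for this saddle point. The end of the path itself supplies a barrier of 42.8 kcal/mol above the minimum at the reactant end of the path, in electronic energy at ωB97M-V/def2-TZVP//B3LYP-D3(BJ)/def2-SVP in the gas phase.

The level of theory is the next thing to vary, with the structures left as they are. On the geometries optimised at B3LYP-D3(BJ)/def2-SVP, the saddle point's and those of the minima on both sides, the barrier in electronic energy above the reactant at its lowest located minimum in the gas phase comes to 36.1 kcal/mol at B3LYP-D3(BJ)/def2-SVP, 44.6 kcal/mol at M06-2X/def2-TZVP, 38.7 kcal/mol at PBE0-D3(BJ)/def2-TZVP, 44.8 kcal/mol at ωB97X-D/def2-SVP and 43.2 kcal/mol at ωB97M-V/def2-TZVP. Taking the shifts one at a time, set against B3LYP-D3(BJ)/def2-SVP, M06-2X/def2-TZVP//B3LYP-D3(BJ)/def2-SVP raises the barrier, counted from the reactant at its lowest located minimum, by 8.5 kcal/mol; both barriers are in electronic energy in the gas phase. Set against B3LYP-D3(BJ)/def2-SVP, PBE0-D3(BJ)/def2-TZVP//B3LYP-D3(BJ)/def2-SVP raises the barrier, counted from the reactant at its lowest located minimum, by 2.6 kcal/mol; both barriers are in electronic energy in the gas phase. Finally, set against B3LYP-D3(BJ)/def2-SVP, ωB97X-D/def2-SVP//B3LYP-D3(BJ)/def2-SVP raises the barrier, counted from the reactant at its lowest located minimum, by 8.7 kcal/mol; both barriers are in electronic energy in the gas phase.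

The step ends at the cyclohexadienone `[CH2:11]=[CH:2][C@@H:10](C)[C@H:4]1[CH:5]=[C:7](CC)C=C[C:9]1=[O:8]`, in which C4 carries C10, and C10 carries the methyl group and a vinyl group. The path closes with a reaction energy that comes to 10.8 kcal/mol between the minima at the two ends of the path, in electronic energy at ωB97M-V/def2-TZVP//B3LYP-D3(BJ)/def2-SVP in the gas phase. The geometry's own level gives a reaction energy that comes to 12.9 kcal/mol between the minima at the two ends of the path, in electronic energy at B3LYP-D3(BJ)/def2-SVP in the gas phase. Beside these stands a reaction energy that comes to 10.3 kcal/mol between the reactant and the product, each at its lowest located minimum, in electronic energy at ωB97M-V/def2-TZVP//B3LYP-D3(BJ)/def2-SVP in the gas phase. The blind forecast of 9.0 kcal/mol for the reaction energy in electronic energy between the reactant and the product, each at its lowest located minimum at ωB97M-V/def2-TZVP//B3LYP-D3(BJ)/def2-SVP in the gas phase proved 1.3 kcal/mol too low, which counts as a hit.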